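`Cc1cccc([C:2]#[N+:9][S-:1])c1.OC[C:4]#[CH:6]`

A phenyl ring with a methyl group meta to the point of attachment sits on C2 of the nitrile sulfide `Cc1cccc([C:2]#[N+:9][S-:1])c1`. C2 is triple-bonded to N9, and N9 is bonded to S1, with a formal positive charge on N9 and a formal negative charge on S1. In the alkyne `[CH:6]#[C:4]CO`, C6 carries a hydrogen and C4 carries the hydroxymethyl group. The two partners combine as drawn here: `Cc1cccc([C:2]#[N+:9][S-:1])c1.OC[C:4]#[CH:6]>>Cc1cccc(-[c:2]2[n:9][s:1][c:4](CO)[cH:6]2)c1`. Two bonds form, C2-C6 and S1-C4, and as drawn no bond breaks. The triple bonds C2-N9 and C6-C4 of the partners end up as bonds of the new ring. The drawn product holds a five-membered ring of one sulfur, one nitrogen and three carbons, with sulfur and nitrogen bonded to each other.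

The members differ in one place alone, the group on C4, and the partner with the phenyl ring is the same throughout. The other three alkynes are `[CH:6]#[C:4]Cl` for the chloro member, `[CH:6]#[C:4]C` for the methyl member and `[CH:6]#[C:4]SC` for the methylthio member. Each group is bonded directly to C4, the carbon that receives the new bond to S1, and the neighbouring C6 keeps its hydrogen in every member. In every product the group stands on the ring carbon bonded to sulfur, and the phenyl ring stands on the ring carbon bonded to nitrogen. By the atom that joins the group to C4, the members fall into two pairs. The hydroxymethyl and methyl groups are attached through a saturated carbon. The chloro and methylthio groups are attached through an atom other than carbon, chlorine in one case and sulfur in the other. In the methylthio product C4 therefore bears two sulfur atoms, S1 and the sulfur of the group.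

How high is the barrier with each group on C4, and which other quantity changes from member to member along with it? Throughout, what follows is electronic energy at ωB97M-V/def2-TZVP on geometries from B3LYP-D3(BJ)/def2-SVP in the gas phase wherever nothing else is named, with each barrier counted from the separated molecules. Across the four groups, in rising order of the barrier in electronic energy above the separated molecules at ωB97M-V/def2-TZVP//B3LYP-D3(BJ)/def2-SVP in the gas phase: the hydroxymethyl member, 9.5 kcal/mol, and the methylthio member, 10.0 kcal/mol, about the same; the methyl member, 12.3 kcal/mol, and the chloro member, 12.4 kcal/mol, about the same. The members span a range of 2.9 kcal/mol between the lowest and the highest value of the barrier in electronic energy above the separated molecules at ωB97M-V/def2-TZVP//B3LYP-D3(BJ)/def2-SVP in the gas phase in the series. The same four span a range of 3.1 kcal/mol between the lowest and the highest value of the barrier in electronic energy above the separated molecules at B3LYP-D3(BJ)/def2-SVP in the gas phase in the series.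

Every member builds the same kind of ring from the same nitrile sulfide, and the energy of the whole reaction is the next quantity to inspect. Across the four products, in rising order of the reaction energy in electronic energy between the separate, relaxed molecules of the two sides at ωB97M-V/def2-TZVP//B3LYP-D3(BJ)/def2-SVP in the gas phase: the chloro member, -90.1 kcal/mol; the hydroxymethyl member, -86.6 kcal/mol, and the methylthio member, -86.2 kcal/mol, about the same; the methyl member, -84.8 kcal/mol. Does the reaction energy go along with the barrier here? Among the four members, in two of the four pairs that differ in both, the lower barrier in electronic energy above the separated molecules at ωB97M-V/def2-TZVP//B3LYP-D3(BJ)/def2-SVP in the gas phase goes with the lower reaction energy between the separate, relaxed molecules of the two sides, in the other two with the higher: the two do not go one way together. From here on, the charges are IAO charges and the bond orders are of Wiberg's kind, in the IAO basis, at B3LYP-D3(BJ)/def2-SVP.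

Attention now moves to the transition state itself. How far have C2-C6 and S1-C4 come there? The transition state is early in all four members. For the pair attached through carbon, on average the two forming bonds stand at 18% of their change in bond order at the transition state of the hydroxymethyl member, and on average the two forming bonds stand at 19% of their change in bond order at the transition state of the methyl member. For the pair attached through another atom, on average the two forming bonds stand at 18% of their change in bond order at the transition state of the chloro member, and on average the two forming bonds stand at 18% of their change in bond order at the transition state of the methylthio member.

How evenly do the two new bonds change? In rising order of the synchronicity at the transition state: the methylthio member, 0.89, and the methyl member, 0.90, and the hydroxymethyl member, 0.92, about the same; the chloro member, 0.99. For one member the two bonds can be compared directly: at the transition state of the chloro member, C2-C6 and S1-C4 are about equally far along.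

The charges remain, taken atom by atom along the two new bonds. Across C2-C6 lie C2 with a charge of 0.12 e at the transition state of the hydroxymethyl member and C6 with a charge of -0.26 e. The same two atoms show C2 with a charge of 0.12 e at the transition state of the methylthio member and C6 with a charge of -0.28 e. At S1, in rising order of the charge on S1 at the transition state: the methyl member, 0.00 e, and the hydroxymethyl member, 0.01 e, about the same; the chloro member, 0.04 e, and the methylthio member, 0.04 e, about the same. At C4, the atom that bears the varied group, in rising order of the charge on C4 at the transition state: the methylthio member, -0.19 e; the chloro member, -0.10 e; the hydroxymethyl member, -0.03 e; the methyl member, 0.01 e. Does the charge on C4 go along with the barrier? Among the four members, in three of the four pairs that differ in both, the lower barrier in electronic energy above the separated molecules at ωB97M-V/def2-TZVP//B3LYP-D3(BJ)/def2-SVP in the gas phase goes with the more negative charge on C4 at the transition state, in the other one with the more positive.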